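In `CCC(=O)c1ccc(/[C:8]([N:5]=[N+:6]=[N-:3])=[N:7]\C)cc1>>CCC(=O)c1ccc(-[c:8]2[n:5][n:6][n:3][n:7]2C)cc1` one bond has to be made, N7-N3, and no bond has to be broken outright. The step drawn here, read from left to right, is an azide-tetrazole ring closure.

The reactant `CCC(=O)c1ccc(/[C:8]([N:5]=[N+:6]=[N-:3])=[N:7]\C)cc1` is built around C8. This carbon carries a benzene ring, and the para position of that ring holds a propanoyl ketone group. C8 is joined by a double bond to N7, which bears a methyl group, and by a single bond to N5, one end of a chain of three nitrogen atoms that runs N5, N6, N3. As drawn, N6 carries a formal positive charge and N3 a formal negative charge. N3, the free end of the chain, and N7 are the two atoms that the new bond has to join.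

In the product `CCC(=O)c1ccc(-[c:8]2[n:5][n:6][n:3][n:7]2C)cc1`, the methyl group stands on N7 and the benzene ring on C8, as in the reactant. Read around the new ring, the atoms run C8, N5, N6, N3, N7 and back to C8. That ring has five members, four of them nitrogen. Each of its atoms is already present in the reactant, so the step takes place within one molecule, and nothing is gained or lost. The ketone group and the benzene ring appear on both sides, and none of their bonds is among those that change.

The charges are IAO charges and the bond orders are of Wiberg's kind, in the IAO basis. In those terms further bonds change: C8-N5 goes up in order, while N7-C8 and N6-N3 go down. As drawn, with the new ring in its Kekulé form, N6-N3 is double on both sides, and N5-N6 drops from double to single.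

Four questions stay open. How high is the barrier to joining N3 to N7? Where along the path does the transition state lie? In how many stages do the bonds change? And what is the reaction energy between the two ends?

To answer them the path is followed from the reactant end, and what follows is electronic energy at B3LYP-D3(BJ)/def2-SVP in the gas phase wherever nothing else is named, with each barrier counted from the minimum at the reactant end of the path. The pair to keep in view is N7 and N3, the two atoms that the new bond joins. 1% into the stretch of the path in which the bonds change, the electronic energy at B3LYP-D3(BJ)/def2-SVP in the gas phase stands at 9.9 kcal/mol above the minimum at the reactant end of the path; N7-N3 is 2.52 Å long (bond order 0.11).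

The next thing to look for is the highest point of the path. Where does it lie? The transition state comes at 32% of the stretch of the path in which the bonds change. Judged by how far the bond changes have come, the transition state is early. At the saddle point attention stays on the gap between N7 and N3. 32% into the stretch of the path in which the bonds change, the electronic energy at B3LYP-D3(BJ)/def2-SVP in the gas phase stands at 13.1 kcal/mol above the minimum at the reactant end of the path; N7-N3 is 2.20 Å long (bond order 0.32). The step has a 13.1 kcal/mol barrier in electronic energy above the minimum at the reactant end of the path at B3LYP-D3(BJ)/def2-SVP in the gas phase; beside it stands a 13.8 kcal/mol barrier in electronic energy above the minimum at the reactant end of the path at ωB97M-V/def2-TZVP//B3LYP-D3(BJ)/def2-SVP in the gas phase.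

How many stages does the path pass through? Along the path the bonds change in one stage. Beyond the saddle point the new bond remains what there is to read. N7-N3 is half changed at 59% of the stretch of the path in which the bonds change. A further point of the path shows the same pair of atoms. 98% into the stretch of the path in which the bonds change, the electronic energy at B3LYP-D3(BJ)/def2-SVP in the gas phase stands at 12.5 kcal/mol below the minimum at the reactant end of the path; N7-N3 is 1.43 Å long (bond order 1.13). At 98% of that stretch the path is not yet at its end: the energy there lies 5.7 kcal/mol above the minimum at the product end of the path. The step has a -18.2 kcal/mol reaction energy in electronic energy between the minima at the two ends of the path at B3LYP-D3(BJ)/def2-SVP in the gas phase.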